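Which bonds have to be made and broken in `C/[N:4]=[C:9](\C)[O:8][c:1]1ccccc1F>>C[N:4]([C:9](C)=[O:8])[c:1]1ccccc1F`? The step drawn here, read from left to right, is a Chapman rearrangement. One bond forms, C1-N4, and one breaks, C1-O8. Both have C1 at one end, a carbon of the benzene ring. Reactant and product are isomers, with one molecule on each side of the arrow and no other reagent drawn.

What does the reactant carry at the reacting atoms? It is an aryl imidate. C1 bears O8 and has two ring carbons as neighbours, and one of these neighbours bears a fluorine atom. The four remaining ring carbons each bear a hydrogen. O8 joins C1 to C9. C9 bears a methyl group, and it is joined to N4 by a double bond. N4 bears a methyl group of its own and has no bond to the ring. Along the chain of atoms, N4 stands three bonds from C1: C1-O8, O8-C9 and C9-N4.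

Which other bonds change in the same step? C9-N4 drops to a single bond, and O8-C9 rises to a double bond. No hydrogen atom changes its place, and no bond to a methyl group or to fluorine is on the list of changes.

What is new in the product? It is a tertiary amide, with the new C1-N4 bond and a carbonyl group at C9. N4 now bears the ring, its methyl group and C9, and O8 is bonded to C9 alone.

Counted from the reactant at its lowest located minimum: electronic energies, gas phase, geometries from B3LYP-D3(BJ)/def2-SVP throughout.

Between B3LYP/def2-SVP and B3LYP-D3(BJ)/def2-SVP this step's barrier moves by -0.1 kcal/mol: from 40.8 kcal/mol to 40.7 kcal/mol. That move has a median of -0.3 kcal/mol in its class (117 steps computed alike) and runs from -1.6 kcal/mol to +0.2 kcal/mol in eight of ten: this step lies inside that span. Between B3LYP/def2-SVP and B3LYP-D3(BJ)/def2-SVP the class's median move is small, -0.3 kcal/mol: on a next step of this class computed alike it is the allowance that counts: 1.3 kcal/mol around the barrier at B3LYP/def2-SVP with the median added, as in eight of ten or more of these steps. For this step too the sum came within the allowance: 40.5 kcal/mol, 0.2 kcal/mol from its barrier at B3LYP-D3(BJ)/def2-SVP; without the median added the miss is 0.1 kcal/mol; this step is one of the 117 steps counted.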